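The bonds come straight off the drawing, `O=[C:2]=[C:3](F)F.COC(=O)C[C:7]#[C:9]C(F)(F)F>>COC(=O)C[C:7]1=[C:9](C(F)(F)F)[C:2](=O)[C:3]1(F)F`. C3-C7 forms. C2-C9 forms. C3-C2 drops to a single bond. C9-C7 drops to a double bond. I check the atoms once. C2 carries the oxygen, and C3 carries both fluorines. C7 carries the methylene that leads to the ester group, and C9 carries the trifluoromethyl group. The product holds a four-membered ring with a carbonyl carbon in it.

The step drawn here, read from left to right, is a [2+2] cycloaddition of a ketene with an alkyne to a cyclobutenone.

Now I ask what is open. How high is the saddle point on the way there? Which kind of energy do I mean when I say barrier? From which zero do I count it? I take these in turn, and I fix my convention before any number: unless something else is named, barriers are counted from the separated molecules and given in electronic energy, in the gas phase, at ωB97M-V/def2-TZVP//B3LYP-D3(BJ)/def2-SVP.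

The calculation gives an 8.4 kcal/mol barrier at ωB97M-V/def2-TZVP//B3LYP-D3(BJ)/def2-SVP in the gas phase, in electronic energy, above the separated molecules. That is my base line. I walk through the kinds of energy one at a time, and the saddle point stays the same throughout. Zero-point energy comes on board, and I write down an 8.7 kcal/mol barrier at ωB97M-V/def2-TZVP//B3LYP-D3(BJ)/def2-SVP in the gas phase, in electronic energy with zero-point energy, above the separated molecules. Enthalpy is my next stop, where I note an 8.4 kcal/mol barrier at ωB97M-V/def2-TZVP//B3LYP-D3(BJ)/def2-SVP in the gas phase, in enthalpy, above the separated molecules.

Now comes the quantity that enters a rate constant: the thermodynamic potential of the transition state minus that of the reactants, at fixed temperature and pressure. The plain treatment brings me to a 21.7 kcal/mol barrier at ωB97M-V/def2-TZVP//B3LYP-D3(BJ)/def2-SVP in the gas phase, in free energy (harmonic, 1 atm), above the separated molecules. Now I turn to the low modes. That step leaves me with a 22.5 kcal/mol barrier at ωB97M-V/def2-TZVP//B3LYP-D3(BJ)/def2-SVP in the gas phase, in free energy (low modes after Grimme, 1 atm), above the separated molecules. The standard state is my final switch on this ladder. I set down a 19.8 kcal/mol barrier at ωB97M-V/def2-TZVP//B3LYP-D3(BJ)/def2-SVP in the gas phase, in free energy (harmonic, 1 M), above the separated molecules. Beside it I set a 20.6 kcal/mol barrier at ωB97M-V/def2-TZVP//B3LYP-D3(BJ)/def2-SVP in the gas phase, in free energy (low modes after Grimme, 1 M), above the separated molecules.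

Now the zero itself. All barriers up to here start from the separated molecules. The two partners also form a complex, and that minimum at the reactant end of the path is a starting point of its own. From it I count a 14.1 kcal/mol barrier at ωB97M-V/def2-TZVP//B3LYP-D3(BJ)/def2-SVP in the gas phase, in electronic energy, above the complex of the two partners. On the free-energy side I record a 14.9 kcal/mol barrier at ωB97M-V/def2-TZVP//B3LYP-D3(BJ)/def2-SVP in the gas phase, in free energy (low modes after Grimme, 1 atm), above the complex of the two partners.

Where does the step lead? I go to the far end of the path. The step ends with a -69.3 kcal/mol reaction energy at ωB97M-V/def2-TZVP//B3LYP-D3(BJ)/def2-SVP in the gas phase, in electronic energy, between the minima at the two ends of the path. I also note a -67.1 kcal/mol reaction energy at B3LYP-D3(BJ)/def2-SVP in the gas phase, in electronic energy, between the minima at the two ends of the path.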